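What do the drawn structures say before any energy is known? The diene `CO[C:6]1=[CH:5]C[CH:9]=[CH:4]1` is a five-membered ring, and C6 carries a methoxy group. In `N#C/[CH:2]=[CH:7]/Cl` a cyano group stands on C2 and a chlorine on C7. C5-C7 forms and C9-C2 forms. C5-C6 drops to a single bond, C4-C9 drops to a single bond, C7-C2 drops to a single bond, and C6-C4 rises to a double bond. At the transition state the reacting atoms form a ring of six atoms, and its shape is endo.

What would one expect from this alone? The forecaster reasoned that the ring locks the diene in the shape needed for addition, so that no conformational cost should come first. It thought that the methoxy group as donor and the cyano group as acceptor should bring the barrier down somewhat, while the chlorine should keep it up. The forecaster argued that two pi bonds turn into two sigma bonds, so the step should release much energy, and it thought that the lost conjugation of the cyano group should temper this slightly.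

Which convention has to be fixed before a number means anything? Throughout, energies are given in electronic energy at ωB97M-V/def2-TZVP//B3LYP-D3(BJ)/def2-SVP in the gas phase, unless something else is named, and a barrier is counted from the separated molecules. For the saddle point the calculation finds a barrier of 13.1 kcal/mol in electronic energy above the separated molecules at ωB97M-V/def2-TZVP//B3LYP-D3(BJ)/def2-SVP in the gas phase. On the height: the blind forecast of 16.0 kcal/mol for the barrier in electronic energy above the separated molecules at ωB97M-V/def2-TZVP//B3LYP-D3(BJ)/def2-SVP in the gas phase came out 2.9 kcal/mol too high. Across the whole step comes a reaction energy of -35.0 kcal/mol in electronic energy between the separate, relaxed molecules of the two sides at ωB97M-V/def2-TZVP//B3LYP-D3(BJ)/def2-SVP in the gas phase. The blind forecast of -30.0 kcal/mol for the reaction energy in electronic energy between the separate, relaxed molecules of the two sides at ωB97M-V/def2-TZVP//B3LYP-D3(BJ)/def2-SVP in the gas phase came out 5.0 kcal/mol too high.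

From where else can the count start? The two partners form a complex, and from there the same saddle point has a barrier of 17.0 kcal/mol in electronic energy above the complex of the two partners at ωB97M-V/def2-TZVP//B3LYP-D3(BJ)/def2-SVP in the gas phase.

What do other levels make of the same geometries? Set side by side, keeping the structures of the saddle point and of the minima on both sides as B3LYP-D3(BJ)/def2-SVP gave them, the barrier in electronic energy above the separated molecules in the gas phase is 6.3 kcal/mol at B3LYP-D3(BJ)/def2-SVP, 9.5 kcal/mol at M06-2X/6-31G(d), 13.1 kcal/mol at M06-2X/def2-TZVP, 10.3 kcal/mol at ωB97X-D/def2-SVP and 13.1 kcal/mol at ωB97M-V/def2-TZVP.

Does a surrounding medium matter to the count? For acetonitrile, going from the gas phase to the SMD (solvation model based on density) continuum model of acetonitrile at B3LYP-D3(BJ)/def2-SVP, in electronic energy, moves the barrier, counted from the separated molecules, by 0.5 kcal/mol, which counts as about the same. For toluene, going from the gas phase to the SMD (solvation model based on density) continuum model of toluene at B3LYP-D3(BJ)/def2-SVP, in electronic energy, moves the barrier, counted from the separated molecules, by 0.8 kcal/mol, which counts as about the same.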